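Start with what the forecaster could see, and what it could not. It had the drawn structures, the list of bonds that change, the level and the medium. It had no distance, no energy and no charge from the calculation. So put yourself in its place and look at the drawing.

The reactant `O=[S:8]1(=O)[CH2:6][CH:4]=[C:5](C2CC2)[CH2:3]1` is a five-membered ring of one sulfur and four carbons. The sulfur, S8, carries two oxygens, and its neighbours in the ring are the methylene carbons C3 and C6. Where is the double bond? It joins C4 and C5, and C5 also carries the cyclopropyl group. What has to happen? C6-S8 breaks and C3-S8 breaks. The sulfur leaves with its two oxygens as `O=S=O`. C6-C4 rises to a double bond, C5-C3 rises to a double bond, and C4-C5 drops to a single bond. The carbon product is the diene `C=CC(=C)C1CC1`.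

What would you reason from there? The forecaster reasoned that the ring would lose the sulfur and its oxygens as one fragment, with both carbon-sulfur bonds breaking in a single event. It thought the cyclopropyl group mattered only slightly. The forecaster argued that the group could lend a little stabilisation to the neighbouring C3, which is probably a mistake: a group on C5 is better placed to stabilise C6, through the double bond. On the forecaster's premise, the group should carry C3-S8 somewhat further toward breaking than C6-S8. The forecaster expected C6-S8 and C3-S8 to have close lengths at the saddle point, with C3-S8 slightly the longer. The forecaster assumed that such an extrusion would need strong heating, and it judged the barrier from that. The forecaster reasoned that the two sides of the reaction would lie close in energy, and it expected the transition state in the middle of the path.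

Now turn to the calculation, and begin with the convention for every energy that comes: unless something else is named, an energy here is an electronic energy at ωB97M-V/def2-TZVP on geometries from B3LYP-D3(BJ)/def2-SVP in the gas phase, and a barrier is counted from the reactant at its lowest located minimum. How high is the climb? With the saddle point and the minima on both sides kept as optimised at B3LYP-D3(BJ)/def2-SVP, the barrier in electronic energy above the reactant at its lowest located minimum in the gas phase comes to 18.9 kcal/mol at B3LYP-D3(BJ)/def2-SVP, 32.3 kcal/mol at M06-2X/def2-TZVP, 26.8 kcal/mol at PBE0-D3(BJ)/def2-SVP, 29.8 kcal/mol at ωB97X-D/6-311+G(d,p) and 34.4 kcal/mol at ωB97M-V/def2-TZVP. The blind forecast of 35.0 kcal/mol for the barrier in electronic energy above the reactant at its lowest located minimum at ωB97M-V/def2-TZVP//B3LYP-D3(BJ)/def2-SVP in the gas phase was 0.6 kcal/mol too high, which counts as a hit.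

And with a surrounding medium? Going from the gas phase to the SMD (solvation model based on density) continuum model of toluene at B3LYP-D3(BJ)/def2-SVP, in electronic energy, raises the barrier, counted from the reactant at its lowest located minimum, by 1.1 kcal/mol. Going from the gas phase to the SMD (solvation model based on density) continuum model of acetonitrile at B3LYP-D3(BJ)/def2-SVP, in electronic energy, raises the barrier, counted from the reactant at its lowest located minimum, by 1.7 kcal/mol.

Back to the isolated molecule and the shape of its path. The path has a single stage, and the saddle point on it has a single imaginary frequency of 288i cm-1. Look at the motion across that saddle: of the stretching of the two breaking bonds in the imaginary mode, C6-S8 makes up 50%, and of the stretching of the two breaking bonds in the imaginary mode, C3-S8 makes up 50%.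

Next come the two bonds to sulfur, one at a time. Begin with C6, the methylene carbon beside C4. Here you find a C6-S8 distance of 1.84 Å at the reactant end of the path, and then a C6-S8 distance of 2.46 Å at the transition state. The forecast of 2.42 Å for C6-S8 was 0.04 Å too short, which counts as a hit.

Now take C3, the methylene carbon beside C5. Here you find a C3-S8 distance of 1.84 Å at the reactant end of the path, and then a C3-S8 distance of 2.17 Å at the transition state. The forecast of 2.52 Å for C3-S8 was 0.35 Å too long. Set the two side by side, and C3-S8 at the transition state, 2.17 Å, is shorter than C6-S8, 2.46 Å. The forecast that C3-S8 would be the longer, and further toward breaking, does not hold.

Distances are one view of the saddle point, and the electrons give another. One convention comes in here: charges are IAO charges and bond orders are Wiberg bond orders in the IAO basis, at B3LYP-D3(BJ)/def2-SVP. The two breaking bonds show a bond order of 0.28 for C6-S8 at the transition state and a bond order of 0.43 for C3-S8. Along the carbon chain the calculation has a bond order of 1.45 for C6-C4, a bond order of 1.30 for C5-C3 and a bond order of 1.43 for C4-C5.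

What about the charges? Take each atom at both points. The sulfur appears as S8 with a charge of 1.92 e at the reactant end of the path, and then as S8 with a charge of 1.51 e at the transition state. On one side of it stands C6 with a charge of -0.44 e at the reactant end of the path, and then C6 with a charge of -0.30 e at the transition state. On the other side stands C3 with a charge of -0.45 e at the reactant end of the path, and then C3 with a charge of -0.35 e at the transition state.

How far has each breaking bond come? C6-S8 has covered 63% of the way to its product bond order, and C3-S8 has covered 45% of the way to its product bond order. On average the two breaking bonds stand at 54% of their change in bond order. Where on the path does that put the saddle point? The blind forecast that the transition state would be central holds: the transition state is central.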